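`c1ccc([CH:8]=[N+:7]=[N-:3])cc1.C[C:6]#[C:1]C(F)F`

The one change sits on C8: a phenyl group in one member, a methoxycarbonyl group in the other. The phenyl member is drawn as `c1ccc([CH:8]=[N+:7]=[N-:3])cc1.C[C:6]#[C:1]C(F)F>>C[C:6]1=[C:1](C(F)F)[C@H:8](c2ccccc2)[N:7]=[N:3]1`, and the methoxycarbonyl member as `COC(=O)[CH:8]=[N+:7]=[N-:3].C[C:6]#[C:1]C(F)F>>COC(=O)[C@H:8]1[N:7]=[N:3][C:6](C)=[C:1]1C(F)F`. The partner, with its methyl group on C6 and its difluoromethyl group on C1, is shared by both.

C8 is itself a reacting atom. It gains a bond to C1, N3 at the other end of the chain gains a bond to C6, and these two new bonds close a ring of five atoms: C8, N7, N3, C6 and C1. C8-N7 drops to a single bond, and C1-C6 goes from a triple to a double bond. The varied group stands directly on an atom that gains a bond.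

That leaves three questions. How high is the barrier with each group? What does the change do at the transition state to C8-C1, the bond on the changed atom, and to N3-C6, at the other end of the ring? Where does each path end?

The barrier comes next. Read every energy as electronic energy at ωB97M-V/def2-TZVP on geometries from B3LYP-D3(BJ)/def2-SVP in the gas phase unless the sentence names something else, and every barrier as measured from the complex of the two partners. In the calculation, from the methoxycarbonyl member to the phenyl member the barrier in electronic energy above the complex of the two partners at ωB97M-V/def2-TZVP//B3LYP-D3(BJ)/def2-SVP in the gas phase goes down by 4.6 kcal/mol, from 23.9 kcal/mol to 19.3 kcal/mol.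

Now the transition state of each member. In the methoxycarbonyl member it is s-trans: the carbonyl group on C8 has its oxygen on the side of its bond to C8 away from the double bond C8-N7. For the new bonds, the bond orders are of Wiberg's kind, in the IAO basis, at B3LYP-D3(BJ)/def2-SVP. The bond on the changed atom, C8-C1, is the one to ask about, and then N3-C6 at the far end of the ring. The two members are about the same in the C8-C1 distance, the N3-C6 distance, the mean share of their change in bond order that the two forming bonds have made and the synchronicity, all at the transition state. Along the path, the transition state is early in both members.

The ring products remain. At the end of the path, the reaction energy in electronic energy between the minima at the two ends of the path at ωB97M-V/def2-TZVP//B3LYP-D3(BJ)/def2-SVP in the gas phase for the methoxycarbonyl member, -44.6 kcal/mol, is higher than that for the phenyl member, -48.8 kcal/mol.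

The optimised structures carry barriers of their own. The methoxycarbonyl member has a 22.4 kcal/mol barrier in electronic energy above the complex of the two partners at B3LYP-D3(BJ)/def2-SVP in the gas phase for the methoxycarbonyl member. The phenyl member has a 17.5 kcal/mol barrier in electronic energy above the complex of the two partners at B3LYP-D3(BJ)/def2-SVP in the gas phase for the phenyl member.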